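`Br[C:1]#[N+:4][O-:8].O=C(C(F)(F)F)[C:2]1=[CH:5]CCC1`

Notes on one swap, for later use. What stays the same in both reactions: the partner `Br[C:1]#[N+:4][O-:8]`, with bromine on C1, and a cyclopentene ring whose double bond is C5-C2, with a hydrogen on C5. Drawn out for the trifluoroacetyl member, the whole step is `Br[C:1]#[N+:4][O-:8].O=C(C(F)(F)F)[C:2]1=[CH:5]CCC1>>O=C(C(F)(F)F)[C@@:2]12CCC[C@@H:5]1[C:1](Br)=[N:4][O:8]2`. Read the ends off that drawing: C1 goes to C5 and O8 goes to C2. Two bonds form, C1-C5 and O8-C2, and they close a five-membered ring on the cyclopentene. C5-C2 drops to a single bond, and C1-N4 drops from a triple to a double bond. C1 keeps its bromine throughout.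

What changes is the group on C2: trifluoroacetyl in `O=C([C:2]1=[CH:5]CCC1)C(F)(F)F`, 3-furyl in `[CH:5]1=[C:2](c2ccoc2)CCC1`. The swap sits directly on an atom that takes a new bond, O8-C2, and C5, the carbon of the other new bond, is its neighbour. Open points: what does the swap do to the barrier? Does it touch O8-C2, C1-C5, or both at the transition state? Where does each step end up?

The convention for all energies here: unless the sentence names something else, read every energy as electronic energy at ωB97M-V/def2-TZVP on geometries from B3LYP-D3(BJ)/def2-SVP in the gas phase and every barrier as measured from the separated molecules. On the barrier, going from the trifluoroacetyl member to the 3-furyl member raises the barrier in electronic energy above the separated molecules at ωB97M-V/def2-TZVP//B3LYP-D3(BJ)/def2-SVP in the gas phase by 1.2 kcal/mol, from 7.6 kcal/mol to 8.8 kcal/mol.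

Now each transition state, bond by bond. The group stands on C2. The bond to ask about next is O8-C2. In the optimised structures, O8-C2 at the transition state of the trifluoroacetyl member, 2.51 Å, is shorter than that bond at the transition state of the 3-furyl member, 2.63 Å. C5 is the neighbour of C2, and C1-C5 comes up next. How long is that bond in each member? C1-C5 at the transition state of the 3-furyl member, 2.26 Å, is longer than that bond at the transition state of the trifluoroacetyl member, 2.22 Å. The transition state of the trifluoroacetyl member is s-cis, with the carbonyl oxygen on the same side of its bond to C2 as C5-C2.

How far have the forming bonds come, and how evenly? For that question, bond orders are Wiberg bond orders in the IAO basis, at B3LYP-D3(BJ)/def2-SVP. The two members are about the same in the mean share of their change in bond order that the two forming bonds have made and the synchronicity, all at the transition state. And the place on the path: the transition state is early in both members.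

Where does each step end? In the calculation, the reaction energy in electronic energy between the separate, relaxed molecules of the two sides at ωB97M-V/def2-TZVP//B3LYP-D3(BJ)/def2-SVP in the gas phase for the 3-furyl member, -60.1 kcal/mol, is lower than that for the trifluoroacetyl member, -56.0 kcal/mol. The barriers once more, from the energies at the geometry stage: the barrier in electronic energy above the separated molecules at B3LYP-D3(BJ)/def2-SVP in the gas phase for the 3-furyl member, 3.0 kcal/mol, is higher than that for the trifluoroacetyl member, 1.7 kcal/mol.

How does the barrier go with the O8-C2 distance at the transition state in this pair?

In this pair the lower barrier in electronic energy above the separated molecules at ωB97M-V/def2-TZVP//B3LYP-D3(BJ)/def2-SVP in the gas phase goes with the shorter O8-C2 distance at the transition state.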